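Start with the groups that sit on the reacting atoms; you can read every one of them off the drawing of the step: `N#CC[n:3]1[n:1][c:7](-c2ccccc2)[o:9][c:5]1=O>>N#CC[N-:3][N+:1]#[C:7]c1ccccc1.O=[C:5]=[O:9]`. The step drawn here, read from left to right, is a loss of carbon dioxide from a 1,3,4-oxadiazol-2(3H)-one to a nitrile imine. What hangs on the ring of the reactant, `N#CC[n:3]1[n:1][c:7](-c2ccccc2)[o:9][c:5]1=O`? N3 carries a cyanomethyl group, a methylene carbon with the cyano group at its other end. C7 carries a phenyl group. C5 carries a carbonyl oxygen outside the ring. N1 carries no substituent, and it stands between N3 and C7, while O9 stands between C7 and C5. Count the ring and you get five atoms. No atom of this molecule bears a formal charge.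

Which bonds must go? Two bonds break, C7-O9 and N3-C5, and one molecule becomes two. What do you get from C5? It leaves with O9 and its carbonyl oxygen as carbon dioxide, `O=[C:5]=[O:9]`, and C5-O9 rises to a double bond. What remains is the open chain `N#CC[N-:3][N+:1]#[C:7]c1ccccc1`, with the cyanomethyl group on N3 at one end and the phenyl group on C7 at the other. C7-N1 rises to a triple bond. Where do the formal charges stand in this chain? As drawn, N3 bears the negative one and N1 the positive one.

A barrier is counted from the reactant at its lowest located minimum; all barriers rest on electronic energies from B3LYP-D3(BJ)/def2-SVP; every structure stays as optimised in the gas phase; a solvent model changes the energy alone. For this step a barrier of 48.2 kcal/mol in a conductor-like polarizable continuum model of acetonitrile stands beside one of 48.9 kcal/mol in the SMD (solvation model based on density) continuum model of acetonitrile, and the shift is +0.7 kcal/mol. With 111 steps of this class counted, the shifts centre on a median of +0.5 kcal/mol, with eight of ten inside +0.2 kcal/mol to +0.8 kcal/mol; this step is one of the counted; it lies within that span. As for a further step of this class, add 0.5 kcal/mol to its barrier in the conductor-like model of acetonitrile to estimate the one in the SMD model of acetonitrile; the margin that goes with the estimate is 0.3 kcal/mol, the farthest that the span runs from its median; the margin takes up the spread of the shift: how near a continuum model comes to a real solvent is another matter; at 0.3 kcal/mol the margin is over half of the median's 0.5 kcal/mol: the rule says which way the barrier shifts rather than how far. On the present step 48.2 kcal/mol plus 0.5 kcal/mol comes out at 48.7 kcal/mol; computed in the SMD model of acetonitrile, the barrier is 48.9 kcal/mol, and that leaves 0.2 kcal/mol, inside the margin; had nothing been added, 0.7 kcal/mol would lie between the two.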